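`CC(C)/[CH:2]=[S+:4]/[O-:1].C[C:7](C1CC1)=[CH2:5]>>CC(C)[C@@H:2]1[S:4][O:1][CH2:5][C@@:7]1(C)C1CC1`

`CC(C)/[CH:2]=[S+:4]/[O-:1].CCO[C:7](C)=[CH2:5]>>CCO[C@@:7]1(C)[C@H:2](C(C)C)[S:4][O:1][CH2:5]1`

One class holds both reactions shown: taken from left to right as drawn, either one is a 1,3-dipolar cycloaddition of a sulfine (a thiocarbonyl oxide) to an alkene.

The single change between the two structures lies on C7: the cyclopropyl member carries a cyclopropyl group there, the ethoxy member an ethoxy group. In the cyclopropyl member a ring carbon of the group is bonded to C7; in the ethoxy member the group's oxygen is. The left-hand side of each member holds two molecules. One is the sulfine, with an isopropyl group on C2, a C2-S4 double bond, a formal positive charge on S4 and a formal negative charge on O1. The other is an alkene with a C7-C5 double bond, in which C5 is a methylene end and C7 bears a methyl group and the changed group. The right-hand side of each member is one neutral molecule, a five-membered ring running through C2, S4, O1, C5 and C7. Two bonds form, C2-C7 and O1-C5. C2-S4 drops to a single bond, and C7-C5 drops to a single bond. No connection between two atoms is gone. The changed group sits on C7 on both sides: on the left-hand side on an alkene carbon, on the right-hand side on a ring atom that carries the new C2-C7 bond. O1-C5 lies further off, with C5 between it and C7.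

The structures of reactants and products were optimised once, at B3LYP-D3(BJ)/def2-SVP, and their harmonic frequencies come from that level too; a difference of 1.0 kcal/mol or less is too close to call; above that, the lower reaction energy is the more negative or less positive one; the four reaction energies are computed at B3LYP-D3(BJ)/def2-SVP for the gas phase; both reaction energies are defined alike: the difference between the separate, relaxed molecules of the two sides, with the left-hand side subtracted; the conditions behind a free energy are an ideal gas at 1 atm for each molecule, and 298.15 K; where two molecules become one, the free motion of two is traded for vibration in one, and the entropy so lost puts the reaction energy in free energy above the electronic one. In electronic energy the cyclopropyl member shows a reaction energy of -40.1 kcal/mol, the ethoxy member one of -35.2 kcal/mol; the cyclopropyl member's reaction energy is the lower of the two, by 4.9 kcal/mol. In free energy the reaction energy of the cyclopropyl member is -20.2 kcal/mol and that of the ethoxy member -16.2 kcal/mol; the two differ by 4.0 kcal/mol, with the cyclopropyl member the lower. The ethoxy member's reaction energy less the cyclopropyl member's equals the energy of an exchange on paper, in which the ethoxy member's reaction runs forwards and the cyclopropyl member's backwards. Between electronic energy and free energy the shifts in reaction energy are +19.9 kcal/mol for the cyclopropyl member, +19.0 kcal/mol for the ethoxy member; the difference between the two changes by 0.9 kcal/mol, from +4.9 kcal/mol to +4.0 kcal/mol. The count for this class covers 480 pairs built from 376 reactions: one reaction energy shifts by 18.6 kcal/mol and a pair's difference by 0.5 kcal/mol (median sizes); in eight pairs out of ten the difference changes by 1.0 kcal/mol at most; 374 pairs can be ranked in electronic energy, and in free energy the ranking is unchanged in 337, reversed in none and lost, as too close, in 37; this pair is part of that count. Given a further pair from this class, the difference in electronic energy serves as the estimate in free energy, to within 1.0 kcal/mol eight times out of ten; the ranking is kept in 337 of 374 ranked pairs; one reaction energy alone shifts by 18.6 kcal/mol in the median, at least double the 0.5 kcal/mol of a difference; agreement between the two settings is counted; the accuracy of the harmonic treatment is a separate matter. Held against that rule, this pair's difference changes by 0.9 kcal/mol, within the rule's 1.0 kcal/mol; in electronic energy as in free energy, the lower reaction energy belongs to the cyclopropyl member.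

How often such an estimate holds was counted on some computed cases of the class; for further cases it may hold less often.

The def2-SVP basis is too small for the bonds of oxidised sulfur. B3LYP-D3(BJ)/def2-SVP puts the electronic reaction energies too low: on the same geometries ωB97M-V/def2-TZVP gives -32.1 kcal/mol for the cyclopropyl member and -25.8 kcal/mol for the ethoxy member.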